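`O=c1o[c:8](C(F)(F)F)[cH:6][cH:9][cH:1]1.C[C:5]#[CH:3]`

This case concerns one ring partner and four terminal alkynes. In the ring partner `O=c1o[c:8](C(F)(F)F)[cH:6][cH:9][cH:1]1`, C8 bears the trifluoromethyl group and the ring oxygen, while C1 carries a hydrogen and stands next to the lactone carbonyl carbon. In each alkyne, C3 carries a hydrogen and C5 carries the group that varies. The partners are `C#CC`, `C#CCO`, `C#CSC` and `C#CC(F)(F)F`, for the methyl, hydroxymethyl, methylthio and trifluoromethyl members. The methyl member, drawn in full, is `O=c1o[c:8](C(F)(F)F)[cH:6][cH:9][cH:1]1.C[C:5]#[CH:3]>>C[C:5]1=[CH:3][C@:8]2(C(F)(F)F)OC(=O)[C@H:1]1[CH:9]=[CH:6]2`.

Two bonds form, C1-C5 and C8-C3, and C1 and C8 become the bridgeheads of a bicyclic lactone. Each of the three bridges between them holds two atoms: C5 and C3, C9 and C6, and the carbonyl carbon with the lactone oxygen. C9-C6 rises to a double bond, while C1-C9 and C6-C8 each drop to a single bond. C5-C3 is drawn as a double bond in the product. In every product the varied group stands on the alkene carbon bonded to C1. Three of the groups join C5 through carbon: methyl, hydroxymethyl with an oxygen on that carbon, and trifluoromethyl with three fluorines on it. The methylthio group joins C5 through sulfur.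

The forecaster reasoned that the ring partner would be strongly electron-poor and would react best with an electron-rich alkyne. It reasoned that the group on C5 would matter mainly through the density that it would feed into the triple bond. The forecaster expected that the methylthio member would have the lowest barrier, since the sulfur lone pair should conjugate with the triple bond. The forecaster judged that the methyl member would come next, as a mild donor. The forecaster argued that the hydroxymethyl member would lie a little above methyl, since its oxygen should withdraw density inductively. The forecaster judged that the trifluoromethyl member would have the highest barrier, since two electron-poor partners should enlarge the frontier gap.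

The barriers come next. Energies are given in electronic energy at ωB97M-V/def2-TZVP//B3LYP-D3(BJ)/def2-SVP in the gas phase, unless something else is named, and a barrier is counted from the separated molecules. The blind forecast that the barriers would rise in the order the methylthio member, the methyl member, the hydroxymethyl member and the trifluoromethyl member does not hold: in rising order of the barrier in electronic energy above the separated molecules at ωB97M-V/def2-TZVP//B3LYP-D3(BJ)/def2-SVP in the gas phase: the trifluoromethyl member, 19.7 kcal/mol, and the hydroxymethyl member, 20.0 kcal/mol, about the same; the methylthio member, 21.9 kcal/mol, and the methyl member, 22.1 kcal/mol, about the same. The calculation gives a range of 2.4 kcal/mol between the lowest and the highest value of the barrier in electronic energy above the separated molecules at ωB97M-V/def2-TZVP//B3LYP-D3(BJ)/def2-SVP in the gas phase in the series.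

Next in line stands the energy of the whole reaction. For the four members, in rising order of the reaction energy in electronic energy between the separate, relaxed molecules of the two sides at ωB97M-V/def2-TZVP//B3LYP-D3(BJ)/def2-SVP in the gas phase: the trifluoromethyl member, -47.4 kcal/mol; the methylthio member, -44.8 kcal/mol, and the hydroxymethyl member, -43.9 kcal/mol, about the same; the methyl member, -41.4 kcal/mol. Does the reaction energy go along with the barrier here?

Among the four members, in every pair that differs in both, the lower barrier in electronic energy above the separated molecules at ωB97M-V/def2-TZVP//B3LYP-D3(BJ)/def2-SVP in the gas phase goes with the lower reaction energy between the separate, relaxed molecules of the two sides; in one further pair the barrier differs though the reaction energy does not.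

The next quantity is the distance C1-C5 at the transition state. The optimised structures have C1-C5 measuring 2.27 Å at the transition state of the trifluoromethyl member and C1-C5 measuring 2.34 Å at the transition state of the hydroxymethyl member. Beside these stand C1-C5 measuring 2.37 Å at the transition state of the methyl member and C1-C5 measuring 2.98 Å at the transition state of the methylthio member. Does this distance go along with the barrier?

Among the four members, in every pair that differs in both, the lower barrier in electronic energy above the separated molecules at ωB97M-V/def2-TZVP//B3LYP-D3(BJ)/def2-SVP in the gas phase goes with the shorter C1-C5 distance at the transition state; in one further pair the barrier differs though that distance does not.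

By bond order is meant the Wiberg bond order in the IAO basis, by charge the IAO charge, at B3LYP-D3(BJ)/def2-SVP. In these terms, the transition state is early in all four members. How far has each forming bond come at that point? Along the series, in rising order of the share of its change in bond order that C1-C5 has made at the transition state: the methylthio member, 13%; the hydroxymethyl member, 28%, and the methyl member, 28%, and the trifluoromethyl member, 30%, about the same. What of C8-C3, the bond to the ring carbon bearing the trifluoromethyl group? C8-C3 has covered 51% of the way to its product bond order at the transition state of the methylthio member, and C8-C3 is further along than C1-C5 at the transition state of the methylthio member. C8-C3 has covered 32% of the way to its product bond order at the transition state of the trifluoromethyl member, and at the transition state of the trifluoromethyl member, C8-C3 and C1-C5 are about equally far along.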